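The bonds that have to change in `[H]/N=[C:4]1\[CH2:3]/[C:5](=N/C)[CH:7]1C>>C[CH:7]=[C:4]=N.CN=[C:5]=[CH2:3]` are C3-C4, C5-C7, C3-C5 and C7-C4. The class of this step gathers steps that start from one molecule, drawn from two public data sets and recomputed at one level, in each of which, as here, two carbon-carbon bonds break and two carbon-carbon single bonds become double bonds. Membership goes by the changing bonds and by which of them share an atom, not by what else the molecule bears; the largest member has 10 non-hydrogen atoms.

The starting molecule is a cyclobutane, and its four ring carbons run C3, C4, C7, C5 round the ring. C3 is a methylene carbon with two hydrogens. C4 carries an exocyclic double bond to a nitrogen that bears one hydrogen. C7 holds one hydrogen and a methyl group. C5 carries an exocyclic double bond to a nitrogen that bears a methyl group. The two imine carbons, C4 and C5, are each bonded to both C3 and C7, and to each other they are not bonded at all. C3-C4 breaks, and C5-C7 breaks. C3-C5 rises to a double bond, and C7-C4 rises to a double bond. At the saddle point the reacting atoms C3, C4, C5 and C7 form a ring of four atoms. The cyclobutane ring is gone in the products, and two separate molecules stand in its place. In one, C4 bears two double bonds, to C7 and to its nitrogen. In the other, C5 bears two double bonds, to C3 and to its nitrogen.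

One level throughout, B3LYP-D3(BJ)/def2-SVP, geometries and harmonic frequencies included; 298.15 K, an ideal gas at 1 atm; in this class one molecule passes through the saddle point; each barrier is taken from the minimum at the reactant end of the path. To reach a free energy of activation the electronic barrier is corrected for zero-point energy, for thermal enthalpy and, through minus the temperature times its change, for entropy. This step's barrier: 62.5 kcal/mol in electronic energy, 58.4 kcal/mol in free energy; the correction is -4.1 kcal/mol. One molecule keeps its translation and nearly all its rotation: the entropy term alone comes to -0.9 kcal/mol. The class is counted over 63 steps: their median correction is -3.3 kcal/mol, and four in five of them fall between -5.0 kcal/mol and -1.7 kcal/mol; the step told here lies inside that range. On a further step of the class take 3.3 kcal/mol off the electronic barrier and keep a margin of 1.7 kcal/mol: that held in at least four of five counted steps. 62.5 kcal/mol less 3.3 kcal/mol leaves 59.2 kcal/mol; computed: 58.4 kcal/mol; the gap, 0.8 kcal/mol, lies inside the margin. With the geometries unchanged, a better level, ωB97M-V/def2-TZVP, gives this step an electronic barrier of 70.8 kcal/mol.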